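`FC(F)(F)c1cc2[c:6](CCCCC2)[cH:5][c:2]1NC(=O)c1ccc(cc1)C(C)(C)C.[CH3:3]`

The question is how high the barrier is, and how long the forming bond C5-C3 is at the transition state, in the step `FC(F)(F)c1cc2[c:6](CCCCC2)[cH:5][c:2]1NC(=O)c1ccc(cc1)C(C)(C)C.[CH3:3]>>N([C:2]1[C@@H:5]([C:6]2C(=CC=1C(F)(F)F)CCCCC2)[CH3:3])C(c1ccc(C(C)(C)C)cc1)=O`. At first sight the forecaster reasoned that the new carbon-carbon bond would repay what the addition should cost the aromatic ring. The step is an attack of a small carbon radical on a carbon of a six-membered aromatic ring. The substrate has a seven-membered ring fused to its six-membered ring, and an amide nitrogen on that six-membered ring. C5 bears one hydrogen and lies between C2, which bears the amide nitrogen, and the ring-fusion carbon C6. In the product C5 bears both that hydrogen and the methyl carbon C3, and C2-C5 and C5-C6 are drawn as single bonds.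

The forecaster reasoned that the nitrogen lone pair should stabilise the developing radical. The alkyl bridge at C6 should add a small further stabilisation. The forecaster assumed a methyl radical close to neutral or slightly nucleophilic in character. The forecaster judged that the trifluoromethyl group would act mainly through a polar effect, and that this withdrawal might help a little. The forecaster assumed an electronic barrier typical of methyl addition to a simple arene, and it reasoned that these substituents would lower it slightly. The forecaster reasoned that joining two species into one at standard state would lose translational and rotational entropy, and that this loss would add to the free energy barrier. The forecaster reasoned that the forming C5-C3 bond at the saddle point would be like that of methyl additions to other aromatic rings, and that the slight stabilisation of the adduct would stretch it marginally.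

For the energies, barriers start from the separate molecules, in gas-phase free energy (low modes after Grimme, at 298 K and 1 atm). A neural network potential named OrbMol v2 supplied the energies and structures. The step itself comes with a reaction energy that comes to -4.3 kcal/mol between the separate, relaxed molecules of both sides. The addition of the methyl radical to C5 has a barrier that comes to 17.3 kcal/mol. The blind guess of 18.0 kcal/mol for the barrier proved 0.7 kcal/mol too high. The path started from a single starting conformer.

Turning to the ring bonds at C5, the reactant has C2-C5 measuring 1.39 Å at the reactant end of the path and C5-C6 at 1.39 Å at the path's start. The transition state shows C2-C5 measuring 1.42 Å at the saddle and C5-C6 at 1.41 Å in the transition structure. The product has C2-C5 of length 1.50 Å at the path's product end and C5-C6 at 1.50 Å at the product end of the path. For the new bond, the product has C5-C3 measuring 1.55 Å at the path's product end. The transition state shows C5-C3 at 2.18 Å in the transition state. The guess of 2.30 Å for C5-C3 ended up 0.12 Å too long. The potential imitates ωB97M-V in def2-TZVPD. The energy of the separated reactants was raised by four tenths of a kcal/mol, a shift fitted to DFT on like steps.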